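`Cl[C:7]#[N+:3][O-:9].CCOC(=O)[C:2]#[CH:6]`

Five atoms make up the ring in which the bonds change: C7, N3, O9, C2 and C6. The reaction as drawn is `Cl[C:7]#[N+:3][O-:9].CCOC(=O)[C:2]#[CH:6]>>CCOC(=O)[c:2]1[o:9][n:3][c:7](Cl)[cH:6]1`. As drawn, from left to right, this step is a 1,3-dipolar cycloaddition of a nitrile oxide to an alkyne. Three of the five atoms, C7, N3 and O9, belong to `Cl[C:7]#[N+:3][O-:9]`. There C7 carries the chlorine and is joined to N3 by a triple bond, and N3 is joined to O9 by a single bond, with a formal positive charge on N3 and a formal negative charge on O9. The other two atoms, C2 and C6, belong to the alkyne `CCOC(=O)[C:2]#[CH:6]`. They share a triple bond; C2 bears the ester group and C6 bears a hydrogen. Two bonds form, C7-C6 and O9-C2, and they close the ring of `CCOC(=O)[c:2]1[o:9][n:3][c:7](Cl)[cH:6]1`. Around that ring O9 is bonded to N3 and C2, N3 to C7, and C7 to C6, which is bonded in turn to C2. The chlorine on C7, the ester group on C2 and the hydrogen on C6 all stand outside the ring. The drawing fixes which atoms pair up, C7 with C6 and O9 with C2. It leaves two matters open: the place of the transition state on the path, and the sequence in which the two new bonds change. Both call for the calculation. Here the level is B3LYP-D3(BJ)/def2-SVP in the gas phase, energies are told in electronic energy and a barrier is measured from the complex of the two partners, save where something else is named. The bond orders are of Wiberg's kind, in the IAO basis.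

Where on the path does the transition state lie? The transition state is reached at 19% of the stretch of the path in which the bonds change. The bonds to look at here are C7-C6 and O9-C2. 19% of the way along the stretch of the path in which the bonds change, the electronic energy at B3LYP-D3(BJ)/def2-SVP in the gas phase lies 10.7 kcal/mol above the complex of the two partners; C7-C6 measures 2.22 Å (bond order 0.25), O9-C2 measures 2.49 Å (0.14). How high is the barrier? The calculation arrives at a barrier that comes to 10.7 kcal/mol above the complex of the two partners, in electronic energy at B3LYP-D3(BJ)/def2-SVP in the gas phase. Beside it stands a barrier that comes to 13.5 kcal/mol above the complex of the two partners, in electronic energy at ωB97M-V/def2-TZVP//B3LYP-D3(BJ)/def2-SVP in the gas phase. How far have the bond changes come at the transition state? Judged by how far the bond changes have come at the transition state, 16% on average (under 40% early, over 60% late), the transition state is early; the per cent of the stretch says where it lies on the way, which is another measure.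

Do C7-C6 and O9-C2 change together or one after the other? Along the path C7-C6 changes before O9-C2. C7-C6 is half changed at 40% of the stretch of the path in which the bonds change, and O9-C2 is half changed at 60% of that stretch. The path runs in one stage. The next look goes to C7-C6 and O9-C2 once more. 77% of the way along the stretch of the path in which the bonds change, the electronic energy at B3LYP-D3(BJ)/def2-SVP in the gas phase lies 39.1 kcal/mol below the complex of the two partners; C7-C6 measures 1.51 Å (bond order 1.08), O9-C2 measures 1.83 Å (0.77). At 77% of that stretch the path is not yet at its end: the energy there lies 47.9 kcal/mol above the minimum at the product end of the path. The step comes out with a -87.0 kcal/mol reaction energy between the minima at the two ends of the path, in electronic energy at B3LYP-D3(BJ)/def2-SVP in the gas phase.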